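Let us start with what we leave alone. Both reactions use the same partner, `CCS(=O)(=O)[C:8]#[N:7]`, with its sulfonyl group on C8 and a triple bond from C8 to N7. Both products carry a five-membered ring with that sulfonyl group on it. Here is the hydrogen member on the board: `[CH:5]#[N+:4][S-:9].CCS(=O)(=O)[C:8]#[N:7]>>CCS(=O)(=O)[c:8]1[s:9][n:4][cH:5][n:7]1`. Two bonds form in it, C5-N7 and S9-C8, and the trifluoromethyl member forms the same two.

Now the one change. In the hydrogen member, C5 carries a hydrogen, as in `[CH:5]#[N+:4][S-:9]`. In the trifluoromethyl member a trifluoromethyl group stands in that place, as in `FC(F)(F)[C:5]#[N+:4][S-:9]`. Everything else on the board stays as it was. The group therefore sits directly on C5, an atom that gains a bond. C5 is joined to N4, and N4 to S9, the sulfur of the other new bond.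

That leaves us three questions. What does a new group on this carbon do to the barrier? What charge does C5 carry once the partners meet? Where does each step end?

For the energies, the level is ωB97M-V/def2-TZVP//B3LYP-D3(BJ)/def2-SVP in the gas phase and the energies are given in electronic energy, unless something else is named; a barrier is counted from the separated molecules. The hydrogen member has a barrier for the hydrogen member of 1.3 kcal/mol in electronic energy above the separated molecules at ωB97M-V/def2-TZVP//B3LYP-D3(BJ)/def2-SVP in the gas phase. The trifluoromethyl member has a barrier for the trifluoromethyl member of 0.3 kcal/mol in electronic energy above the separated molecules at ωB97M-V/def2-TZVP//B3LYP-D3(BJ)/def2-SVP in the gas phase. Setting the pair side by side, the barrier in electronic energy above the separated molecules at ωB97M-V/def2-TZVP//B3LYP-D3(BJ)/def2-SVP in the gas phase of the trifluoromethyl member lies 1.1 kcal/mol below that of the hydrogen member.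

Now we look inside each saddle point. For our bookkeeping of electrons, charges are IAO charges and bond orders are Wiberg bond orders in the IAO basis, at B3LYP-D3(BJ)/def2-SVP. Where do the two saddle points stand on the path? In the calculation, the transition state is early in both members.

The group stands on C5, and that carbon is our next stop. What charge does it carry while C5-N7 is forming? We find that the charge on C5 at the transition state of the hydrogen member, 0.03 e, is more negative than that at the transition state of the trifluoromethyl member, 0.10 e.

Then we turn to S9-C8 and the atoms around it. How far have the two forming bonds come, what charges sit on S9, N7 and C8, and how evenly do the bonds change? Comparing the optimised structures, the two members are about the same in the mean share of their change in bond order that the two forming bonds have made, the charge on S9, the charge on N7, the charge on C8 and the synchronicity, all at the transition state.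

We go on to the product ring. Across the whole step, the reaction energy in electronic energy between the separate, relaxed molecules of the two sides at ωB97M-V/def2-TZVP//B3LYP-D3(BJ)/def2-SVP in the gas phase for the hydrogen member, -67.9 kcal/mol, is higher than that for the trifluoromethyl member, -73.7 kcal/mol.

One last look at the two barriers, now at the level of the geometries. Here the calculation has it that the barrier in electronic energy above the separated molecules at B3LYP-D3(BJ)/def2-SVP in the gas phase for the hydrogen member, -3.0 kcal/mol, and that for the trifluoromethyl member, -3.6 kcal/mol, are about the same.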